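`CC(=O)Nc1cccc(-c2ccc(Cc3ocn[c:3]3[C:2]([N:4]([CH3:1])[CH3:6])=[O:5])cc2)c1`

Two methyl groups, C1 and C6, sit on N4, and N4 is bonded to the carbonyl carbon C2, which also bears O5 and the ring carbon C3 of an oxazole. Beside C3 the oxazole has its ring nitrogen on one side and, on the other, a ring carbon with a methylene link to a benzene ring; that ring carries a second benzene ring with an acetylamino group.

`CC(=O)Nc1cccc(-c2ccc(Cc3ocn[c:3]3[C:2]([N:4]([CH3:1])[CH3:6])=[O:5])cc2)c1`

The moving part is the bond C2-N4. The motion is a turn around the bond from carbon to nitrogen in a tertiary amide. At the start C1 stands on the side of O5, and at the end C6 does. A neural network potential named OrbMol v2 gave the energies and coordinates.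

The forecaster, given the structures, the kind of step and a remark on the starting form and no number, reasoned that the partial double bond between C2 and N4 came from the nitrogen lone pair feeding into the carbonyl, and that exchanging C1 and C6 had to break that overlap at the transition state. With the two methyl groups identical, it judged the profile almost symmetric, apart from small effects on the ring side. It took a plain dimethyl amide in the gas phase as its reference and noted that the electron-poor ring at C3 would normally demand more from the nitrogen. It decided, however, that donation from the ring into the carbonyl competed with the nitrogen and brought the barrier down, as in aryl amides. The benzyl-bearing ring carbon beside C3 seemed to crowd the amide, and the methyl group away from O5 seemed to press on the ring in the ground state, a strain partly relieved at the saddle point, which trimmed the barrier further. The ring nitrogen beside C3 was judged to add little pressure. At the saddle point it pictured the nitrogen turning pyramidal and giving up its double-bond character, with the axis stretching in step.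

OrbMol v2 mimics ωB97M-V with def2-TZVPD. The calculation follows the path from one form to the other. Barriers count from the first minimum, as gas-phase electronic energy. The profile contains a climb of 15.4 kcal/mol to the saddle point. A single starting conformer lies behind the barrier. The forecast of 15.0 kcal/mol for the barrier came out 0.4 kcal/mol too low. End minus start is -0.7 kcal/mol, too little to call one the lower. C1 and C6 are alike in the drawing, so any gap between the ends comes from the shape of the rest. Just one of the two ways over the top was calculated.

The geometry along the path begins with the axis itself. At the saddle point C2-N4 reads 1.43 Å; it is 1.35 Å at the start and 1.35 Å at the end. The guess for the axis at the saddle point, 1.45 Å, came out 0.02 Å too long. At the start the sum of the three bond angles at N4 is 359°, at the transition state about 330°, at the end 360°. C2-O5 goes from 1.23 Å at the start to 1.21 Å in the transition state and to 1.23 Å at the end. C2-C3 runs from 1.49 Å through 1.47 Å at the saddle to 1.49 Å. The group joined through C3-C2 turns as well. Two torsions follow the methyl groups around the axis. The dihedral angle O5-C2-N4-C6 reads 61° at the saddle point, against about 165° at the start and about 5° at the end. At the start the torsion O5-C2-N4-C1 is about -5°, at the saddle point -62°, at the end about -165°. At the transition state both groups on N4 lean toward O5, one on each face of the carbonyl plane.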